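I start with what is drawn: `C[N+:6](C)(C)[N-:4][C:3](=[O:2])[c:5]1c(F)c(F)c(F)c(F)c1F>>C[N:6](C)C.Fc1c(F)c(F)[c:5]([N:4]=[C:3]=[O:2])c(F)c1F`. N4 carries the negative charge and sits between two groups. On one side is N6, with three methyl groups and a positive charge. On the other is C3, the carbonyl carbon bound to O2, and C3 also holds C5 of a ring with five fluorines. Now the bonds. C5-N4 forms. C5-C3 breaks. N4-N6 breaks. C3-N4 rises to a double bond. One molecule goes in and two come out, the amine `CN(C)C` and the isocyanate `O=C=Nc1c(F)c(F)c(F)c(F)c1F`.

The step drawn here, read from left to right, is a Curtius-type rearrangement of an N-acyl aminimide, the carbon group passing from the acyl carbon to nitrogen as the tertiary amine leaves.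

What height should this have? The forecaster reasoned that the trimethylammonium group would leave easily as a neutral amine. It reasoned that a ring drained by five fluorines would migrate more reluctantly than a plain phenyl or an alkyl group. The forecaster judged that the barrier would sit somewhat above that of an acyl azide rearrangement. For the energy of the step, the forecaster reasoned that the strong cumulated bonds of the isocyanate and the relief of charge separation would make it downhill. It expected less energy released than in nitrogen loss from an azide.

Now I need numbers. Barriers are counted from the reactant at its lowest located minimum; unless something else is named they are given in electronic energy, in the gas phase, at ωB97M-V/def2-TZVP//B3LYP-D3(BJ)/def2-SVP. I begin with the saddle point, where the calculation gives me a barrier in electronic energy above the reactant at its lowest located minimum at ωB97M-V/def2-TZVP//B3LYP-D3(BJ)/def2-SVP in the gas phase that comes to 37.9 kcal/mol. The blind forecast of 36.0 kcal/mol for the barrier in electronic energy above the reactant at its lowest located minimum at ωB97M-V/def2-TZVP//B3LYP-D3(BJ)/def2-SVP in the gas phase came out 1.9 kcal/mol too low, which counts as a hit.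

I go on to the next kind of energy and write down a barrier in electronic energy with zero-point energy above the reactant at its lowest located minimum at ωB97M-V/def2-TZVP//B3LYP-D3(BJ)/def2-SVP in the gas phase that comes to 34.2 kcal/mol. Then comes enthalpy, with a barrier in enthalpy above the reactant at its lowest located minimum at ωB97M-V/def2-TZVP//B3LYP-D3(BJ)/def2-SVP in the gas phase that comes to 35.0 kcal/mol. Free energy is next, and I find a barrier in free energy (harmonic, 1 atm) above the reactant at its lowest located minimum at ωB97M-V/def2-TZVP//B3LYP-D3(BJ)/def2-SVP in the gas phase that comes to 33.1 kcal/mol. One treatment of soft vibrations needs a word. The treatment of low modes after Grimme gives each vibration an entropy between that of a harmonic oscillator and that of a free rotor, the softer the vibration the closer to the rotor, while zero-point energy and enthalpy stay harmonic. With it I have a barrier in free energy (low modes after Grimme, 1 atm) above the reactant at its lowest located minimum at ωB97M-V/def2-TZVP//B3LYP-D3(BJ)/def2-SVP in the gas phase that comes to 33.3 kcal/mol. Then I change the standard state and note a barrier in free energy (low modes after Grimme, 1 M) above the reactant at its lowest located minimum at ωB97M-V/def2-TZVP//B3LYP-D3(BJ)/def2-SVP in the gas phase that comes to 33.3 kcal/mol. The harmonic entry for that standard state is a barrier in free energy (harmonic, 1 M) above the reactant at its lowest located minimum at ωB97M-V/def2-TZVP//B3LYP-D3(BJ)/def2-SVP in the gas phase that comes to 33.1 kcal/mol.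

Where do I count from? The minimum at the reactant end of the path is a starting point of its own, and from it I find a barrier in electronic energy above the minimum at the reactant end of the path at ωB97M-V/def2-TZVP//B3LYP-D3(BJ)/def2-SVP in the gas phase that comes to 37.9 kcal/mol.

Last, I ask where the step leads. The step has a reaction energy of -21.6 kcal/mol in electronic energy between the minima at the two ends of the path at ωB97M-V/def2-TZVP//B3LYP-D3(BJ)/def2-SVP in the gas phase. I also note a reaction energy of -28.2 kcal/mol in electronic energy between the minima at the two ends of the path at B3LYP-D3(BJ)/def2-SVP in the gas phase. The calculation closes on a reaction energy of -12.8 kcal/mol in electronic energy between the separate, relaxed molecules of the two sides at ωB97M-V/def2-TZVP//B3LYP-D3(BJ)/def2-SVP in the gas phase. The blind forecast of -24.0 kcal/mol for the reaction energy in electronic energy between the separate, relaxed molecules of the two sides at ωB97M-V/def2-TZVP//B3LYP-D3(BJ)/def2-SVP in the gas phase came out 11.2 kcal/mol too low.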